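`CC(=O)[C@@H:6]1[CH:5]=[CH:2][CH2:3][S@:8](=O)[O:9]1`

Notes to self, straight from the drawing. C6 carries an acetyl group and one hydrogen, and it is bonded to O9 and to the alkene carbon C5. C3 is a methylene group between the alkene carbon C2 and S8. S8 holds O9, C3 and one doubly bonded oxygen outside the ring, and it is a stereocentre, as is C6. The reactant ring has six members, in the order C6, C5, C2, C3, S8, O9, with C2-C5 as its one carbon-carbon double bond. The whole step as drawn: `CC(=O)[C@@H:6]1[CH:5]=[CH:2][CH2:3][S@:8](=O)[O:9]1>>CC(=O)/[CH:6]=[CH:5]/[CH:2]=[CH2:3].O=[S:8]=[O:9]`. As drawn, from left to right, this step is a retro-hetero-Diels-Alder loss of sulfur dioxide from a sultine to a diene. Two bonds break: C3-S8 and C6-O9. C2-C5 drops to a single bond. C3-C2 rises to a double bond. C5-C6 rises to a double bond. O9-S8 rises to a double bond. New in the open-chain diene: C3 is a terminal methylene, and C6 is an alkene carbon bearing the acetyl group, with C5-C6 drawn trans. The second product is sulfur dioxide, with S8 doubly bonded to both its oxygens. One level throughout, B3LYP-D3(BJ)/def2-SVP, gas phase, geometries and harmonic frequencies included; in this class one molecule passes through the saddle point; each barrier is taken from the reactant at its lowest located minimum. Zero-point energy is what a molecule's vibrations keep at absolute zero; a barrier takes in its change from starting point to saddle point. With zero-point energy the barrier of this step reads 19.7 kcal/mol, in electronic energy 21.3 kcal/mol: they differ by the correction, -1.6 kcal/mol. Among 324 steps of this class the correction runs from -1.9 kcal/mol to -1.5 kcal/mol in four cases of five, with -1.7 kcal/mol as its median; the step told here lies inside that range. To estimate a further step of this class, take 1.7 kcal/mol off its electronic barrier and expect to be within 0.2 kcal/mol, as for at least four in five counted steps. Tried on this step: 21.3 kcal/mol with 1.7 kcal/mol taken off comes to 19.6 kcal/mol; the calculation gives 19.7 kcal/mol: 0.1 kcal/mol off, inside the margin.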